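`[Pd:2]<-1([c:5]2cccc(-c3cnc(c(C#N)c3)N3CCCCCC3)c2Cl)([Br:6])(<-[CH2:3]=[CH2:4]1)<-[C:1]1N(C(=C(C)N1C)C)C`

A: The organic partner is an aryl ring held on Pd2 through C5, with chlorine on the neighbouring ring carbon. The next ring carbon along carries a pyridine ring, which bears a nitrile and an azepane ring on adjacent carbons. Ethene holds on to the same palladium side-on through C3 and C4.

B: Show me the step for this aryl palladium ethene complex.

A: It reads `[Pd:2]<-1([c:5]2cccc(-c3cnc(c(C#N)c3)N3CCCCCC3)c2Cl)([Br:6])(<-[CH2:3]=[CH2:4]1)<-[C:1]1N(C(=C(C)N1C)C)C>>[Pd:2]<-1<-2([CH2:4][CH2:3][c:5]13c(c(-c1cc(c(nc1)N1CCCCCC1)C#N)cc[cH]32)Cl)(<-[C:1]1N(C(=C(C)N1C)C)C)[Br:6]`. What happens here is an insertion of an alkene into a bond between palladium and an aryl carbon.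

B: What else sits on the metal?

A: The ligands of Pd2 at the start include a tetramethyl imidazolylidene carbene and bromide.

B: What was the tool here?

A: The origin of both energies and geometries is OrbMol v2 (a neural network potential).

B: Which bonds take part?

A: As drawn, C5-C3 forms, Pd2-C3 breaks and Pd2-C5 loosens. The ring that moved stays on Pd2 at the end, side-on through C5 and its neighbour.

B: How do the groups on palladium stand to each other?

A: On Pd2, C5 lies opposite Br6 at the start and C4 opposite C1 at the end; forms with the ligands rearranged were left out. The alkene starts in the plane of the other ligands, so no turn from an upright form is in the barrier.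

B: The forecaster was given the structures, the type of step, the method and a remark on the start, and no number. It took the metal for a neutral square plane and judged the palladium-aryl bond fairly strong, with the weakly donating bromide offering no push towards migration. It reasoned that the strongly donating carbene weakened the alkene's hold and cut its back-donation, which helped a little, with the alkene already aligned for the saddle point. With bromide kept on a neutral metal, it thought the palladium less electrophilic than in a cationic system, and it settled on a middling barrier rather than a very small one. It saw the ortho chlorine turning the aryl ring to offer its pi cloud to the migration, adding some crowding that migration relieved, and trimming the aryl group's migratory power by withdrawing electrons. It gave the remote biaryl unit with its nitrile and azepane ring little weight. It read the step as turning a pi bond and a metal-aryl bond into a carbon-carbon sigma bond and a metal-alkyl bond, with the vacant site partly filled at the end. At the saddle point it pictured the aryl carbon staying bridged to the metal.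

A: What did the calculation find along the path?

B: At the outset C5-C3 is 2.72 Å, at the top 1.94 Å, at the finish 1.52 Å. Pd2-C5 moves from 2.03 Å at the outset to 2.13 Å at the top. Pd2-C3 passes from 2.32 Å through 2.35 Å at the top to 2.67 Å.

A: And the ethene carbons?

B: C4-C3 moves from 1.35 Å through 1.43 Å at the top to 1.53 Å. Pd2-C4 is 2.07 Å at the top and 2.04 Å at the finish.

A: What about the ligands that stay on?

B: At the top Pd2-C1 is 2.07 Å; it is 2.00 Å at the outset and 2.11 Å at the finish. At the outset Pd2-Br6 is 2.53 Å, at the top 2.46 Å, at the finish 2.44 Å.

A: Now the energies.

B: OrbMol v2 imitates ωB97M-V/def2-TZVPD, and a small network taught at that level on like steps corrected its electronic energies.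

A: Go on.

B: Gas-phase electronic energy is meant, counted from the starting minimum. This step has a 17.7 kcal/mol barrier. One initial conformer stands behind the barrier. The second minimum sits 3.0 kcal/mol below the first.

A: How did the forecast fare on the energies?

B: On the barrier the forecaster said 17.0 kcal/mol, which is 0.7 kcal/mol too low. The guess of -14.0 kcal/mol for end minus start proved 11.0 kcal/mol too low.

A: And on the geometry?

B: For C5-C3 in the transition state the forecast came to 2.05 Å, 0.11 Å too long. The forecast of 2.13 Å for Pd2-C5 at the saddle point met the computed value.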